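How far apart do the two computed barriers of this step lie, and what do I allow for on a next step of its class?

Start from the drawing, `[H]/[N:5]=[NH+:9]/[CH-:1]C.N[CH2:3]O>>C[CH:1]([NH:9][NH2:5])[CH:3](N)O`: a methyl group sits on C1, and an amino group and a hydroxyl group sit on C3. A carbon-carbon bond forms, a hydrogen-nitrogen bond forms, a carbon-hydrogen bond breaks and a nitrogen-nitrogen double bond becomes a single bond: this step and the other members of its class, steps that start from two molecules, taken from a public data set and computed anew, share this pattern of bonds. The sorting looks at the changing bonds and at which of them share an atom, at nothing beyond in the molecules; the members hold up to 9 non-hydrogen atoms.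

Now take the two molecules one at a time. One is a chain of C1, N9 and N5. C1 bears one hydrogen and a formal negative charge. N9 bears one hydrogen and a formal positive charge, and a double bond joins it to N5, the end of the chain, which bears one hydrogen. The other molecule has a single carbon, C3, which bears two hydrogens beside its amino and hydroxyl groups; one of these hydrogens is H3. C3-C1 forms between the two molecules. C3-H3 breaks, N5-H3 forms at the end of the chain, and N9-N5 drops to a single bond. At the saddle point, C1, N9, N5, H3 and C3 form a ring of five atoms. In the product, C1 and N9 carry no formal charge, C3 bears one hydrogen, and N5 bears two hydrogens.

Geometries from B3LYP-D3(BJ)/def2-SVP; on them electronic energies in the gas phase, barriers from the separated molecules. The barrier of this step: 39.2 kcal/mol at B3LYP/def2-SVP; 33.4 kcal/mol at B3LYP-D3(BJ)/def2-SVP; the move, -5.8 kcal/mol. For that change the class's median is -5.6 kcal/mol over 44 steps computed alike; eight of ten lie between -6.8 kcal/mol and -4.4 kcal/mol; this step lies inside that span. Take the barrier at B3LYP/def2-SVP of a next step computed alike and add the median of its class; the barrier at B3LYP-D3(BJ)/def2-SVP should lie within 1.2 kcal/mol of that: of the steps counted, eight of ten or more bear that out. If nothing is added, this step's barrier at B3LYP/def2-SVP is 5.8 kcal/mol off the one at B3LYP-D3(BJ)/def2-SVP; the class's median added gives a sum of 33.6 kcal/mol, 0.2 kcal/mol away: within the allowance. This step is itself among the 44 steps counted.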